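`COC(=O)C[C:9]1=[C:4](C(F)(F)F)[N:3](C)[C:8](=[O:1])[C:2]1=O>>COC(=O)C[C:9](/[C:4](C(F)(F)F)=[N:3]/C)=[C:2]=O.[C-:8]#[O+:1]`

`CC(=O)N(C)[C:9]1=[C:4](C(F)(F)F)[N:3](C)[C:8](=[O:1])[C:2]1=O>>CC(=O)N(C)[C:9](/[C:4](C(F)(F)F)=[N:3]/C)=[C:2]=O.[C-:8]#[O+:1]`

Each of the two reactions drawn here, read from left to right, is a loss of carbon monoxide from a pyrrole-2,3-dione to an imidoylketene.

Same in both: a five-membered ring of N3, C4, C9, C2 and C8. N3 carries a methyl group and C4 a trifluoromethyl group. C8 is the amide carbonyl carbon, with O1 on it, and C2 is a ketone carbon. C9-C4 is the ring double bond.

The bond changes are also the same in both. Two ring bonds break, N3-C8 and C8-C2, and no bond forms between atoms that were apart. C8 leaves with O1 as carbon monoxide, and C8-O1 rises to a triple bond. The remaining atoms open into a chain. N3-C4 rises to a double bond, C9-C4 drops to a single bond, and C2-C9 rises to a double bond, which makes C2 the central carbon of the ketene.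

Only the group on C9 is changed. C9 is in neither broken bond, but it sits next to C2, one end of C8-C2, and both of its ring bonds change order. In the (methoxycarbonyl)methyl member, a methylene carbon joins C9 and carries a methyl ester. In the acetyl(methyl)amino member, an amide nitrogen joins C9 and carries a methyl and an acetyl group.

Each member gives carbon monoxide and an open-chain imidoylketene, with the changed group still on C9.

The geometries come from the gas phase for both media; gaps of 1.0 kcal/mol or less are left uncalled; both members' barriers are counted from the reactant at its lowest located minimum; the kind of energy and the level stay the same throughout: electronic energy, at B3LYP-D3(BJ)/def2-SVP. In the gas phase, the (methoxycarbonyl)methyl member has a barrier of 51.2 kcal/mol and the acetyl(methyl)amino member one of 49.8 kcal/mol: the two lie 1.4 kcal/mol apart, and the acetyl(methyl)amino member has the lower barrier. The barriers in a conductor-like polarizable continuum model of acetonitrile are 54.4 kcal/mol for the (methoxycarbonyl)methyl member and 53.2 kcal/mol for the acetyl(methyl)amino member; the acetyl(methyl)amino member's is the lower by 1.2 kcal/mol. Set against the gas phase, the conductor-like model of acetonitrile moves the (methoxycarbonyl)methyl member's barrier by +3.2 kcal/mol and the acetyl(methyl)amino member's by +3.4 kcal/mol; the gap, the acetyl(methyl)amino member's barrier less the (methoxycarbonyl)methyl member's, goes from -1.4 kcal/mol to -1.2 kcal/mol: a move of 0.2 kcal/mol. Taking the counted pairs of the class together, 218 pairs of 155 reactions, 5.0 kcal/mol is the median size of a barrier's move and 0.6 kcal/mol that of a gap's; eight of ten gaps move by 1.5 kcal/mol or less; counted over the 152 pairs whose gap is called in the gas phase: the same order in the conductor-like model of acetonitrile in 138, the other order in none, too close to call in 14; this pair is among those counted. Should a further pair of this class come up, carry the gap over from the gas phase to the conductor-like model of acetonitrile unchanged and allow 1.5 kcal/mol, which covers eight cases of ten; the barriers themselves move at least twice as far: 5.0 kcal/mol in the median against 0.6 kcal/mol; these numbers are on the change of medium alone, not on how true the continuum model is. The gap of this pair moves by 0.2 kcal/mol, which lies within the 1.5 kcal/mol that covers eight cases of ten; the pair's order holds: the acetyl(methyl)amino member has the lower barrier in the gas phase and in the conductor-like model of acetonitrile.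

How often such an estimate holds was counted on some computed cases of the class; for further cases it may hold less often.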